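`C[C:4](C)=[CH:2]N.C[CH2:7][CH:6]=O`

Two bonds have to be made, C7-C2 and C6-C4, and one has to be broken, C7-C6, in this step: `C[C:4](C)=[CH:2]N.C[CH2:7][CH:6]=O>>C[C:4](C)([CH:6]=O)[CH:2](N)[CH2:7]C`. By its class are meant the steps of two public data sets, computed anew, that share its pattern of bonds formed, broken and changed in order between the same elements.

One partner, `C[C:4](C)=[CH:2]N`, is an enamine with a carbon-carbon double bond between C4 and C2. C4 carries two methyl groups and no hydrogen. C2 carries one hydrogen and the amino group, so the nitrogen sits directly on one end of the double bond. The other partner, `C[CH2:7][CH:6]=O`, is propanal. C6 is the aldehyde carbon, with its own hydrogen and its double bond to oxygen. C7 is the methylene carbon next to it, and it carries the terminal methyl group. C7 and its methyl make up an ethyl group, C6 with its oxygen and hydrogen makes up a formyl group, and the single bond C7-C6 joins the two.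

That joining bond is the one the step opens: C7-C6 breaks, and the ethyl group and the formyl group add across the double bond of the enamine. C7 goes to C2 and C6 goes to C4, while C4-C2 drops to a single bond. No hydrogen changes its atom in this step, and the amino group stays on C2. Neither starting molecule holds a ring, and neither does the product.

In the product, `C[CH2:7][CH:2](N)[C:4](C)(C)[CH:6]=O`, C2 now bears the ethyl group, the amino group and one hydrogen, and C4 now bears the formyl group beside its two methyl groups. At the saddle point the reacting atoms C7, C2, C4 and C6 form a ring of four atoms.

Electronic energies in the gas phase, barriers from the separated molecules; both levels on geometries from B3LYP-D3(BJ)/def2-SVP. 54.4 kcal/mol at M06-2X/def2-TZVP, 54.2 kcal/mol at ωB97M-V/def2-TZVP: this step's barrier moves by -0.2 kcal/mol between the two. Of its class 189 steps are computed alike: for them that move has a median of +0.1 kcal/mol, and eight of ten lie between -1.0 kcal/mol and +1.5 kcal/mol: this step lies inside that span. Between M06-2X/def2-TZVP and ωB97M-V/def2-TZVP the class's median move is small, +0.1 kcal/mol: on a next step of this class computed alike it is the allowance that counts: 1.4 kcal/mol around the barrier at M06-2X/def2-TZVP with the median added, as in eight of ten or more of these steps. On this step itself 54.4 kcal/mol with the median added gives 54.5 kcal/mol, 0.3 kcal/mol from the 54.2 kcal/mol at ωB97M-V/def2-TZVP: within that allowance; taken as it is, the barrier at M06-2X/def2-TZVP misses that at ωB97M-V/def2-TZVP by 0.2 kcal/mol; this step is one of the 189 steps counted.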